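Student: How high is the barrier when the carboxyl carbon in `C/C=C(\O)NC(=O)O` moves from nitrogen to carbon, and what does the transition state look like?

Tutor: Let us begin with what a forecaster had in hand before any number existed. It saw the two drawn structures, the list of bonds that change, the method and the medium. It saw no energy, no length and no bond order. The labelled reaction is `C/[CH:6]=[C:3](\O)[NH:2][C:1](=O)O>>[H]/[N:2]=[C:3](\O)[CH:6](C)[C:1](=O)O`. In the reactant, C1 is the carbon of the carbamic acid group and hangs on N2. N2 is joined to C3, which bears a hydroxyl group and is doubly bonded to C6, the carbon with the methyl group. In the product `[H]/[N:2]=[C:3](\O)[CH:6](C)[C:1](=O)O`, C1 sits on C6 as a carboxylic acid carbon. C1-C6 forms and N2-C1 breaks. As drawn, N2-C3 rises to a double bond and C3-C6 drops to a single bond. The reacting atoms C1, N2, C3 and C6 close a ring of four atoms at the transition state.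

The forecaster reasoned that a shift across such a four-membered arrangement should be costly. It thought that an acyl-type carbon could use its carbonyl system and the neighbouring lone pairs to ease the crossing. It reasoned also that the hydroxyl group on C3 and the lone pair on N2 would help, so its guessed barrier should stay under what it would otherwise have named. The forecaster argued that making and breaking are coupled within one small ring, so it expected a central transition state with both bonds partly changed. For the lengths it guessed one value for the new bond and one for the old bond.

Now to the optimised saddle point, which has a single imaginary frequency of 605i cm-1. Take the new bond at that geometry: the structure shows C1-C6 at 1.99 Å at the transition state, against C1-C6 at 1.55 Å at the product end of the path. The blind forecast of 2.10 Å for C1-C6 at the transition state is 0.11 Å longer than the calculated value and counts as a hit. The old bond starts with N2-C1 at 1.40 Å at the reactant end of the path and reaches N2-C1 at 1.64 Å at the transition state. On this second distance, the forecast of 1.90 Å for N2-C1 is 0.26 Å longer than the calculated value.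

How far have the bonds come? A word on conventions: charges are IAO charges and bond orders are Wiberg bond orders in the IAO basis, at B3LYP-D3(BJ)/def2-SVP. By that count, C1-C6 has covered 51% of the way to its product bond order at the transition state, and N2-C1 has covered 39% of the way to its product bond order. Over the pair, the two forming and breaking bonds have made 45% of their change in bond order on average, and along the path the bonds change in one stage. As for where the saddle point lies, the blind forecast that the transition state would be central holds: this is a central transition state.

The energy remains, and it needs its own convention: the level is ωB97M-V/def2-TZVP//B3LYP-D3(BJ)/def2-SVP in the gas phase and the energies are given in electronic energy, unless something else is named; a barrier is counted from the minimum at the reactant end of the path. The change from reactant to product comes out as a reaction energy of -8.6 kcal/mol in electronic energy between the minima at the two ends of the path at ωB97M-V/def2-TZVP//B3LYP-D3(BJ)/def2-SVP in the gas phase. Two other functionals on the same geometries come next. One yields a barrier in electronic energy above the minimum at the reactant end of the path at B3LYP-D3(BJ)/def2-SVP in the gas phase that comes to 56.7 kcal/mol. The other yields a barrier in electronic energy above the minimum at the reactant end of the path at M06-2X/def2-TZVP//B3LYP-D3(BJ)/def2-SVP in the gas phase that comes to 57.3 kcal/mol. The reference calculation arrives at a barrier in electronic energy above the minimum at the reactant end of the path at ωB97M-V/def2-TZVP//B3LYP-D3(BJ)/def2-SVP in the gas phase that comes to 55.6 kcal/mol. The blind forecast of 48.0 kcal/mol for the barrier in electronic energy above the minimum at the reactant end of the path at ωB97M-V/def2-TZVP//B3LYP-D3(BJ)/def2-SVP in the gas phase lies 7.6 kcal/mol under the calculated value.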